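`O=C(c1ccc([C:7]#[N+:6][S-:3])cc1)C(F)(F)F.C[CH:1]=[CH2:9]>>C[C@H:1]1[C:7](c2ccc(C(=O)C(F)(F)F)cc2)=[N:6][S:3][CH2:9]1`

`COCc1ccc([C:7]#[N+:6][S-:3])cc1.C[CH:1]=[CH2:9]>>COCc1ccc([C:7]2=[N:6][S:3][CH2:9][C@@H:1]2C)cc1`

Each of the two reactions drawn here, read from left to right, is a 1,3-dipolar cycloaddition of a nitrile sulfide to an alkene.

In both the trifluoroacetyl member and the methoxymethyl member, the same three-atom chain meets the same alkene. The chain is C7-N6-S3: C7 is triple-bonded to N6, N6 bears a formal positive charge and the terminal S3 a formal negative charge, and C7 is attached to a benzene ring. The alkene is propene, in which C1 carries the methyl group and C9 is the terminal methylene carbon. Two bonds form in each reaction, C7-C1 and S3-C9, and no bond breaks. C7-N6 drops to a double bond, and C1-C9 drops to a single bond.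

The one group that differs stands on the benzene ring, para to the ring carbon that bears C7. In the trifluoroacetyl member it is a ketone carbonyl whose carbon carries a trifluoromethyl group; in the methoxymethyl member it is a methylene carbon carrying a methoxy group. Neither group stands on a reacting atom or next to one, and the benzene ring separates each from C7.

Each product contains a five-membered ring of three carbons, one nitrogen and one sulfur, with the formal charges gone. In that ring, C7 keeps the substituted benzene ring, C1 keeps the methyl group, and N6 remains bonded to S3.

The numbers compared are electronic energies at B3LYP-D3(BJ)/def2-SVP; which barrier is the lower is said only for gaps over 1.0 kcal/mol; the energies in both media rest on the geometries optimised in the gas phase; both members' barriers are counted from the separated molecules. The trifluoroacetyl member comes to a barrier of 5.7 kcal/mol in the gas phase, the methoxymethyl member to one of 6.4 kcal/mol; at 0.7 kcal/mol apart the two are too close to call. In a conductor-like polarizable continuum model of acetonitrile one finds a barrier of 7.7 kcal/mol for the trifluoroacetyl member and of 8.9 kcal/mol for the methoxymethyl member; between the two lies a gap of 1.2 kcal/mol, the trifluoroacetyl member being the lower. Between the gas phase and the conductor-like model of acetonitrile the two barriers move by +2.0 kcal/mol (the trifluoroacetyl member) and +2.5 kcal/mol (the methoxymethyl member); taken as the methoxymethyl member's barrier less the trifluoroacetyl member's, the gap is +0.7 kcal/mol in the gas phase and +1.2 kcal/mol in the conductor-like model of acetonitrile, a move of 0.5 kcal/mol. Across 522 counted pairs of 364 reactions in this class, a single barrier moves by a median of 2.9 kcal/mol, the gap of a pair by a median of 0.6 kcal/mol, signs left aside; eight of ten gaps stay within 1.2 kcal/mol; among the 284 pairs with a called gap in the gas phase the order is the same in the conductor-like model of acetonitrile for 235, the other way round for 1 and too close to call for 48; this pair is among those counted. For a further pair of this class, the gap in the conductor-like model of acetonitrile is usually found within 1.2 kcal/mol of the gap in the gas phase; a single barrier is another matter: its median move, 2.9 kcal/mol, is at least twice the gap's, 0.6 kcal/mol; how true the continuum model is lies outside these numbers. Here the gap moves by 0.5 kcal/mol, which is within the allowance of 1.2 kcal/mol; too close to call in the gas phase, the pair's order is called in the conductor-like model of acetonitrile: the trifluoroacetyl member has the lower barrier.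

How often such an estimate holds was counted on some computed cases of the class; for further cases it may hold less often.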